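The forecaster could see the drawn structures, the bonds that change, and the method to be applied; it could see no energy, no length and no bond order. The reaction is `O=CNC[C@H:9]([OH:7])[CH3:6]>>O=CNC[C-:9]=[OH+:7].[CH4:6]`. In the reactant `[CH3:6][C@@H:9]([OH:7])CNC=O` the carbon C9 carries four different neighbours: the hydrogen H9, the hydroxyl oxygen O7, the methyl carbon C6 and the methylene group that leads on to the formamide end. Three bonds are involved as drawn. C6-C9 breaks, C9-H9 breaks, and C6-H9 forms, so the methyl group departs as methane, `[CH4:6]`, carrying away the hydrogen that stood on C9. What remains is `O=CNC[C-:9]=[OH+:7]`, in which C9 keeps only O7 and the chain. The three reacting atoms C6, C9 and H9 form a three-membered ring at the saddle point.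

The forecaster reasoned that the product fragment is a hydroxycarbene, and that the step would therefore be the reverse of a carbene insertion into a carbon-hydrogen bond of methane. It reasoned that such insertions should need little activation, so that the reverse should carry essentially the whole cost of making the fragments. The forecaster thought the hydroxyl lone pair would ease the emerging carbene centre somewhat, and it thought the amide chain would contribute almost nothing. From a step so costly the forecaster inferred that the transition state should look like the products. It expected C6-C9 to be close to broken and C6-H9 to be substantially made. The forecaster argued that the compact three-centre arrangement should limit how far C6-C9 could stretch.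

Geometry comes before energy. At the reactant minimum the calculation gives C6-C9 at 1.53 Å at the reactant end of the path and C9-H9 at 1.11 Å. At the saddle point it gives lengths of 1.47 Å for C6-H9 and 1.21 Å for C9-H9 and 2.31 Å for C6-C9 at the transition state, and the methane that finally leaves has C6-H9 at 1.10 Å at the product end of the path. The stationary point has a single imaginary frequency of 1162i cm-1, and within that mode C6-H9 makes up 79% of the stretching of the three forming and breaking bonds in the imaginary mode.

How far the bonding has changed needs a definition: the bond orders are of Wiberg's kind, in the IAO basis and the charges are IAO charges, at B3LYP-D3(BJ)/def2-SVP. By that count the calculation finds C6-C9 with a bond order of 0.56 at the transition state and C9-H9 with a bond order of 0.65. The new bond appears as C6-H9 with a bond order of 0.29, and the bond to oxygen as C9-O7 with a bond order of 1.19. As an overall gauge, on average the three forming and breaking bonds stand at 35% of their change in bond order. The calculation also finds that along the path the bonds change in one stage.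

For the energies a convention applies: unless something else is named, an energy here is an electronic energy at ωB97M-V/def2-TZVP on geometries from B3LYP-D3(BJ)/def2-SVP in the gas phase, and a barrier is counted from the minimum at the reactant end of the path. The calculation gives a barrier of 89.1 kcal/mol in electronic energy above the minimum at the reactant end of the path at ωB97M-V/def2-TZVP//B3LYP-D3(BJ)/def2-SVP in the gas phase. The two fragments lie at a reaction energy of 59.2 kcal/mol in electronic energy between the minima at the two ends of the path at ωB97M-V/def2-TZVP//B3LYP-D3(BJ)/def2-SVP in the gas phase. At this level the saddle point lies well above the fragments, so the carbene insertion needs more activation than the forecaster expected.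

The guesses can now be taken one at a time. On the height of the climb, the blind forecast of 88.0 kcal/mol for the barrier in electronic energy above the minimum at the reactant end of the path at ωB97M-V/def2-TZVP//B3LYP-D3(BJ)/def2-SVP in the gas phase came out 1.1 kcal/mol too low, which counts as a hit. On the forming bond to hydrogen, the blind forecast of 1.35 Å for C6-H9 at the transition state came out 0.12 Å too short, which counts as a hit. On the separation of the two carbons, the forecast of 2.10 Å for C6-C9 came out 0.21 Å too short. On where the saddle point lies along the path, the blind forecast that the transition state would be late does not hold: this is an early transition state.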